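Bonds to make and break, by label, in `C[Si](C)(C)C[C@@H:3]([C:4](C)=[O:7])[SiH3:6]>>C[Si](C)(C)C/[CH:3]=[C:4](\C)[O:7][SiH3:6]`: Si6-O7 forms and Si6-C3 breaks. The left-hand molecule is a ketone: C4 carries the carbonyl oxygen O7 and a methyl group, and its remaining bond goes to C3. The right-hand molecule is a silyl enol ether, with C3 and C4 joined by a double bond and O7 bridging C4 and Si6. The step drawn here, read from left to right, is a 1,3-shift of a silyl group from carbon to oxygen.

Bookkeeping for my own later use. One bond forms and one breaks, and both of them sit at Si6, which changes partner from carbon to oxygen. Two further bonds change in the drawing: C3-C4 rises to a double bond, and C4-O7 drops to a single bond. The chain C3, C4, O7 is where all of this happens, and Si6 goes from one end of that chain to the other.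

Now what sits on the reacting atoms. In the ketone, C3 has four different neighbours: Si6, C4, a hydrogen and a methylene carbon. It is drawn as a stereocentre. That methylene carbon carries a trimethylsilyl group, so the molecule holds two silicon atoms. Only Si6 is labelled, and only Si6 takes part in the bond changes; the trimethylsilyl silicon keeps all of its bonds from left to right. Si6 itself is a plain silyl group with three hydrogens on it, and these stay on it throughout. C4 keeps its methyl group across the step. O7 is terminal in the ketone and has two neighbours in the product. On the right, C3 holds its hydrogen and the methylene carbon with the trimethylsilyl group, and it is no longer a stereocentre. The new double bond is drawn with a defined geometry, and C4 holds the methyl group and the silyloxy oxygen O7. Neither structure has a formal charge.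

Energies are electronic, at B3LYP-D3(BJ)/def2-SVP in the gas phase, counted from the minimum at the reactant end of the path; how far a bond has come means the share made of its change in Wiberg bond order between the path's two ends. 26.7 kcal/mol is the barrier, -9.7 kcal/mol the reaction energy. The saddle point in numbers: Si6-O7 1.92 Å (bond order 0.45) and Si6-C3 2.24 Å (bond order 0.42). At the saddle point the two forming and breaking bonds have come 54% of their way on the mean; its class, 136 steps computed alike, has a median of 54%, with eight of ten from 52% to 55%: this step lies at that median. Up to a reaction energy of -7.9 kcal/mol, their median, these steps make up the more downhill half, with saddle points at a median of 53%; the other half at 54%: within a point of each other: in this class the two halves do not part; this step is of the more downhill half. Beside two other classes computed alike, from the most downhill on, each with its median reaction energy and the median of how far the bonds have come at its saddle points: 126 steps of the kind a 1,3-dipolar cycloaddition of an azomethine imine to an alkene: -37.4 kcal/mol, 31%; 53 steps of the kind a 1,3-dipolar cycloaddition of a diazo compound to an imine: -14.6 kcal/mol, 37%; this step's own class, 136 steps: -7.9 kcal/mol, 54%. In this step's class the bonds have come within 2 points of the class's median in eight of ten or more of the steps: so much to allow for on a next step of the class.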